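`Br[c:4]1o[cH:1][cH:2][cH:3]1.N#C[C:5]#[CH:9]`

Six reacting atoms, C4, C3, C2, C1, C5 and C9, form the ring at the saddle point of this reaction: `Br[c:4]1o[cH:1][cH:2][cH:3]1.N#C[C:5]#[CH:9]>>N#C[C:5]1=[CH:9][C@:4]2(Br)O[C@H:1]1[CH:2]=[CH:3]2`.

The step drawn here, read from left to right, is a Diels-Alder reaction with an alkyne as the dienophile.

What are the two molecules? The first, `Br[c:4]1[cH:3][cH:2][cH:1]o1`, is a furan: a ring of one oxygen and four carbons, with the oxygen between C1 and C4. The double bonds of this ring lie between C1 and C2 and between C3 and C4. The second, `[CH:9]#[C:5]C#N`, is a terminal alkyne, with C5 and C9 sharing the triple bond.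

What sits at the reacting atoms? C4 bears the bromine, besides the ring oxygen. C1 bears a hydrogen and the ring oxygen. C2 and C3 each bear one hydrogen. On the alkyne, C5 bears the cyano group and C9 bears a hydrogen.

Which bonds are new? Two bonds form, and no bond breaks. C4-C9 is a new bond, joining the bromine-bearing carbon of the furan to the hydrogen-bearing carbon of the alkyne. C1-C5 is a new bond, joining the hydrogen-bearing carbon beside the oxygen to the cyano-bearing carbon.

Which bonds of the two molecules change their order? C3-C2 rises to a double bond. C4-C3 drops to a single bond, and so does C2-C1. The triple bond C9-C5 is a double bond in the product.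

What is new in the product, `N#C[C:5]1=[CH:9][C@@:4]2(Br)[CH:3]=[CH:2][C@@H:1]1O2`? A ring of carbons closes through C1, C2, C3, C4, C9 and C5, and the oxygen now bridges C1 and C4. Both bridgehead carbons now have four single bonds, C4 with its bromine and C1 with its hydrogen.

B3LYP-D3(BJ)/def2-SVP for energies, geometries and harmonic frequencies alike, ideal gases at 298.15 K and 1 atm each; in this class two molecules meet at the saddle point, and barriers count from the separated molecules.

The Gibbs free energy of activation is the electronic barrier plus the changes in zero-point energy and thermal enthalpy, plus the entropy term, which is minus the temperature times the change in entropy.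

A correction of +11.6 kcal/mol leads from 17.4 kcal/mol in electronic energy to 29.0 kcal/mol in free energy.

Two molecules become one unit at the saddle point, so free motion turns into vibration: the entropy term alone comes to +11.8 kcal/mol.

78 reactions of the class are counted: their median correction is +12.2 kcal/mol, and four of five run from +11.3 kcal/mol to +12.6 kcal/mol; here it lies inside that range.

A margin of 0.9 kcal/mol around the electronic barrier plus 12.2 kcal/mol took in at least four in five of these reactions: keep it for a further reaction.

17.4 kcal/mol plus 12.2 kcal/mol makes 29.6 kcal/mol; computed: 29.0 kcal/mol; the gap, 0.6 kcal/mol, lies inside the margin.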